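Each axis here is flanked by four ring atoms: on one ring a carbon with a methyl group and a carbon with a hydrogen, on the other a carbon with a hydrogen and a carbon shared by two fused rings. The first case is `[CH3:2][c:5]1[c:7](-[c:6]2[cH:3]c(C(F)(F)F)cc3[nH]nc[c:8]23)[cH:4]nc(n1)N1C[C@H](O)CC1`, compound P, where a pyrimidine ring is bonded to the benzene ring of an indazole. The second is `n1[cH:18][c:15](-[c:16]2[cH:11]ccc3[c:12]2[n:13]nc(C(=O)N)c3N)[c:17](cc1)[CH3:10]`, compound Q, where a pyridine ring is bonded to the benzene ring of a cinnoline. The step, each time, is the passage of two linked aromatic rings through a common plane. Both axes join a pair of six-membered rings, and in both the methyl group stands on the unfused partner. Both energies and geometries come from OrbMol v2, which is a neural network potential.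

Around C7-C6 of compound P, C4 bears a hydrogen, C5 bears a methyl group, C3 bears a hydrogen and C8 belongs to a fused ring. Around C15-C16 of compound Q, C12 belongs to a fused ring, C11 bears a hydrogen, C17 bears a methyl group and C18 bears a hydrogen. That is the shared pattern, atom for atom. The contrast lies one bond further out. C8 sits in a five-membered ring, and its neighbour in that ring is a carbon bearing a hydrogen. C12 sits in a six-membered ring, and its neighbour there is N13, a ring nitrogen without a hydrogen. On the methyl-bearing ring, compound P has ring nitrogens bonded to C4 and to C5, whereas compound Q has one ring nitrogen, bonded to C18. These molecules differ in more than the groups next to the axis. Compound P carries a trifluoromethyl group on its benzene ring and a hydroxy-substituted pyrrolidine ring on its pyrimidine, while compound Q carries an amino group and a carboxamide on the nitrogen-containing ring of its cinnoline. The potential approximates ωB97M-V with def2-TZVPD.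

Which atoms pass each other in compound P? At the top C5 of compound P faces C3 and C4 faces C8. At the top the twist about C7-C6 of compound P comes to 0°; it is about 55° at the outset and about 55° at the finish. Where C5 of compound P passes C3, H2···H3 closes to 1.95 Å at the top. Gas-phase electronic energy is meant, measured from the starting form. The energy profile then shows a climb of 9.6 kcal/mol to the saddle point for compound P. A single starting conformer stands behind each barrier. End minus start of compound P comes to 0.0 kcal/mol, and the two count as level.

Compound Q follows the same kind of path. At the top C17 of compound Q faces C11 and C18 faces C12. The twist about C15-C16 of compound Q goes from about 65° at the outset to 0° at the top and to about 65° at the finish. At the top, where C17 of compound Q meets C11, H10···H11 is down to 1.89 Å. At the top, where C18 of compound Q meets C12, H18···N13 is down to 1.97 Å. The path then passes through a saddle point 16.2 kcal/mol above the start for compound Q. The end of compound Q lies at 0.1 kcal/mol against the start, which counts as level. Each molecule has one located transition state here, and others may exist. Which of the two pays the taller climb? The barrier of compound Q is 6.6 kcal/mol higher than that of compound P.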